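Which bonds have to be made and broken in the step `COC(=O)C[C:5](=[CH2:3])[CH2:1][S@@:8](C)=[O:6]>>COC(=O)C[C:5]([CH2:3][O:6][S:8]C)=[CH2:1]`, and how high is its barrier?

As drawn, from left to right, this step is a [2,3]-sigmatropic rearrangement of an allylic sulfoxide or selenoxide (the Mislow-Evans type).

C3-O6 has to be made and C1-S8 has to be broken, and three further bonds change their order in the same step. The reactant is a neutral open-chain molecule with no ring as drawn. Its centre is C5, a carbon with three carbon neighbours: C3, C1 and a methylene that carries a methyl ester group. C3 is a terminal methylene end, joined to C5 by the double bond of the allyl unit, and it bears two hydrogens and no substituent. C1 is also a methylene, held by single bonds between C5 and S8. S8 is the sulfoxide sulfur: it bears C1, a methyl group and O6, with O6 drawn doubly bonded, and the structure marks S8 as a stereocentre.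

C3 lies at the other end of the allyl unit from C1, so the new bond joins the sulfoxide oxygen to that end. At the saddle point the reacting atoms C1, C5, C3, O6 and S8 form a ring of five atoms. C5-C1 rises to a double bond, C3-C5 drops to a single bond and S8-O6 drops to a single bond.

The product is a sulfenate ester: C3 now bears O6, which links it to S8, and C1 is the new terminal methylene end. S8 keeps its methyl group and carries no stereo mark as drawn.

Gas phase, electronic energies, barriers from the reactant at its lowest located minimum; the geometries come from B3LYP-D3(BJ)/def2-SVP.

Between M06-2X/def2-TZVP and ωB97M-V/def2-TZVP this step's barrier moves by +0.7 kcal/mol: from 29.2 kcal/mol to 29.9 kcal/mol.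

In its class, 99 steps computed alike, the same change comes to +0.4 kcal/mol in the median and to between -0.2 kcal/mol and +1.0 kcal/mol in eight of ten: this step lies inside that span.

A small median move, +0.4 kcal/mol: what counts on a next step of this class computed alike is the allowance, 0.6 kcal/mol around the barrier at M06-2X/def2-TZVP with the median added: it held in eight of ten or more of these steps.

On this step itself 29.2 kcal/mol with the median added gives 29.6 kcal/mol, 0.3 kcal/mol from the 29.9 kcal/mol at ωB97M-V/def2-TZVP: within that allowance; taken as it is, the barrier at M06-2X/def2-TZVP misses that at ωB97M-V/def2-TZVP by 0.7 kcal/mol; this step is one of the 99 steps counted.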